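`Clc1ccc([N:1]=[N+:4]=[N-:3])cc1.C[C:6](CC#N)=[CH2:7]`

At the saddle point of this step the bonds change in a ring of five atoms, N1, N4, N3, C6 and C7, and the reaction as drawn is `Clc1ccc([N:1]=[N+:4]=[N-:3])cc1.C[C:6](CC#N)=[CH2:7]>>C[C@:6]1(CC#N)[N:3]=[N:4][N:1](c2ccc(Cl)cc2)[CH2:7]1`. As drawn, from left to right, this step is a 1,3-dipolar cycloaddition of an azide to an alkene.

Which bonds change in that ring? The chlorophenyl group stands on N1, and N3 is the terminal nitrogen of the azide. C7 is the methylene end of the alkene, and C6 carries the methyl and cyanomethyl groups. In the product N1-C7 is a new bond and N3-C6 is a new bond. C7-C6 drops to a single bond, and N1-N4 drops to a single bond.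

Where do the structures come from? The saddle point and the minima on both sides were optimised at B3LYP-D3(BJ)/def2-SVP, and each other level here is a single point on those geometries.

How high is the barrier where the geometry was found? Energies are given in electronic energy at B3LYP-D3(BJ)/def2-SVP in the gas phase and a barrier is counted from the separated molecules, unless something else is named. For the step as drawn, the calculation gives a 12.9 kcal/mol barrier above the separated molecules, in electronic energy at B3LYP-D3(BJ)/def2-SVP in the gas phase.

What do the single points give for that barrier? The one that changes the basis set alone gives a 17.0 kcal/mol barrier above the separated molecules, in electronic energy at B3LYP-D3(BJ)/def2-TZVP//B3LYP-D3(BJ)/def2-SVP in the gas phase. Another functional with another basis set brings a 16.3 kcal/mol barrier above the separated molecules, in electronic energy at M06-2X/6-31G(d)//B3LYP-D3(BJ)/def2-SVP in the gas phase. The last single point returns to the basis set of the first under a third functional, and there the calculation finds a 19.1 kcal/mol barrier above the separated molecules, in electronic energy at ωB97M-V/def2-TZVP//B3LYP-D3(BJ)/def2-SVP in the gas phase.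

What about the two ends of the path? Where the geometry was found, the step comes out with a reaction energy of -29.5 kcal/mol between the separate, relaxed molecules of the two sides, in electronic energy at B3LYP-D3(BJ)/def2-SVP in the gas phase. The single point that changes the basis set alone brings a reaction energy of -22.8 kcal/mol between the separate, relaxed molecules of the two sides, in electronic energy at B3LYP-D3(BJ)/def2-TZVP//B3LYP-D3(BJ)/def2-SVP in the gas phase. The next one in the same order gives a reaction energy of -36.2 kcal/mol between the separate, relaxed molecules of the two sides, in electronic energy at M06-2X/6-31G(d)//B3LYP-D3(BJ)/def2-SVP in the gas phase. The last one gives a reaction energy of -32.0 kcal/mol between the separate, relaxed molecules of the two sides, in electronic energy at ωB97M-V/def2-TZVP//B3LYP-D3(BJ)/def2-SVP in the gas phase.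

How far does each single point stand from the barrier at the geometry's own level? Taking the change of basis set alone, from B3LYP-D3(BJ)/def2-SVP to B3LYP-D3(BJ)/def2-TZVP//B3LYP-D3(BJ)/def2-SVP the barrier, counted from the separated molecules, rises by 4.1 kcal/mol; both barriers are in electronic energy in the gas phase. For the second single point, from B3LYP-D3(BJ)/def2-SVP to M06-2X/6-31G(d)//B3LYP-D3(BJ)/def2-SVP the barrier, counted from the separated molecules, rises by 3.4 kcal/mol; both barriers are in electronic energy in the gas phase. For the third, from B3LYP-D3(BJ)/def2-SVP to ωB97M-V/def2-TZVP//B3LYP-D3(BJ)/def2-SVP the barrier, counted from the separated molecules, rises by 6.2 kcal/mol; both barriers are in electronic energy in the gas phase.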